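`CC(C)/[CH:8]=[S+:6]/[O-:5].Clc1cccc([CH:4]=[CH2:9])c1>>CC(C)[C@H:8]1[S:6][O:5][C@H:4](c2cccc(Cl)c2)[CH2:9]1`

`CC(C)/[CH:8]=[S+:6]/[O-:5].C1CC([CH:4]=[CH2:9])C1>>CC(C)[C@@H:8]1[S:6][O:5][C@@H:4](C2CCC2)[CH2:9]1`

The two reactions drawn here belong to one class: read from left to right, each is a 1,3-dipolar cycloaddition of a sulfine (a thiocarbonyl oxide) to an alkene.

One swap separates the two drawings: the group on C4, which is a substituted benzene ring in the 3-chlorophenyl member and a cyclobutyl ring in the cyclobutyl member. The rest of each drawing is identical. Both members use the same sulfine, a chain of three atoms, C8, S6 and O5, with a formal plus charge on S6 and a formal minus charge on O5. C8 carries one hydrogen and an isopropyl group, and a double bond joins it to S6. The partner is an alkene with C4 doubly bonded to C9. C9 is the bare methylene end, and C4 holds one hydrogen and the changed group. In the 3-chlorophenyl member, that group is a benzene ring attached through one ring carbon, with chlorine in the meta position. In the cyclobutyl member, it is a saturated ring of four carbons, attached through one of them. Either way, the group stands directly on C4, an atom that gains a bond.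

In both reactions, two bonds form: C8-C9 and O5-C4. C8-S6 drops to a single bond, and C9-C4 drops to a single bond. The products carry no formal charges. Each product is a saturated five-membered ring running C8, S6, O5, C4, C9, with the isopropyl group on C8 and the varied group on C4.

Every barrier below is an electronic energy in the gas phase; one set of geometries, from B3LYP-D3(BJ)/def2-SVP, serves both levels; two barriers that lie 1.0 kcal/mol or less apart count as too close to call; for either member a barrier is the height above the separated molecules. The members are compared by their exo transition states, and the endo ones are left out.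

The barriers at B3LYP-D3(BJ)/def2-SVP are 5.9 kcal/mol for the 3-chlorophenyl member and 7.3 kcal/mol for the cyclobutyl member; the gap is 1.4 kcal/mol, and the lower barrier is the 3-chlorophenyl member's.

For the 3-chlorophenyl member the barrier at ωB97M-V/def2-TZVP is 17.5 kcal/mol, for the cyclobutyl member it is 18.2 kcal/mol; at 0.7 kcal/mol apart the two are too close to call.

The barriers move by +11.6 kcal/mol for the 3-chlorophenyl member and by +10.9 kcal/mol for the cyclobutyl member between B3LYP-D3(BJ)/def2-SVP and ωB97M-V/def2-TZVP; taken as the cyclobutyl member's barrier less the 3-chlorophenyl member's, the gap is +1.4 kcal/mol at B3LYP-D3(BJ)/def2-SVP and +0.7 kcal/mol at ωB97M-V/def2-TZVP, a move of 0.7 kcal/mol.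

Taking the counted pairs of the class together, 436 pairs of 356 reactions, by size, the median move is 11.6 kcal/mol for a barrier and 0.7 kcal/mol for a gap, and eight gaps of ten move by 1.1 kcal/mol or less; of the 297 pairs whose gap is called at B3LYP-D3(BJ)/def2-SVP, the order at ωB97M-V/def2-TZVP is the same in 249, the reverse in none and too close to call in 48; this pair is among those counted.

When a further pair of the class is taken up, the gap at ωB97M-V/def2-TZVP is estimated as the gap at B3LYP-D3(BJ)/def2-SVP, plus or minus 1.1 kcal/mol in eight cases of ten; the barriers themselves move at least twice as far: 11.6 kcal/mol in the median against 0.7 kcal/mol; none of these numbers says how accurate either level is.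

The gap of this pair moves by 0.7 kcal/mol, which lies within the 1.1 kcal/mol that covers eight cases of ten; the pair's order, called at B3LYP-D3(BJ)/def2-SVP, comes too close to call at ωB97M-V/def2-TZVP.

How often such an estimate holds was counted on some computed cases of the class; for further cases it may hold less often.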